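The bonds to make and to break can be read off the drawing, atom label by atom label: `Br[C:5]#[N+:1][O-:8].CC[C:2](C(C)(C)C)=[S:9]>>CC[C@@:2]1(C(C)(C)C)[O:8][N:1]=[C:5](Br)[S:9]1`. The left-hand molecule is bromonitrile oxide, a chain of four heavy atoms: bromine on C5, a triple bond from C5 to N1, and O8 on N1. N1 carries a formal positive charge and O8 a formal negative one. The right-hand molecule is a thioketone: C2 is double-bonded to S9 and carries an ethyl group and a tert-butyl group. Two bonds form and none is drawn as breaking. C5-S9 forms between the carbon of the bromonitrile oxide and the sulfur of the thioketone, and O8-C2 forms between the oxygen of the one and the thiocarbonyl carbon of the other. The triple bond C5-N1 drops to a double bond, and S9-C2 drops to a single bond. The product is neutral and holds a new ring of five atoms. In it, C2 bears O8 and S9 and is a stereocentre, and C5 bears bromine and S9.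

A card (the numbers of one class's reactions, counted together) of this reaction's class rests on 34 reactions that we have computed ourselves; each is, as drawn, a 1,3-dipolar cycloaddition of a nitrile oxide to a thiocarbonyl group; these reactions all pair a nitrile oxide with a thioaldehyde whose thioformyl group stands on a saturated carbon or an aromatic ring, or a thioketone; in all they have 11 to 21 non-hydrogen atoms. The level is ωB97M-V/def2-TZVP//B3LYP-D3(BJ)/def2-SVP in the gas phase, the energies are electronic, and a barrier counts from the separated molecules. The card's barriers have a median of 3.5 kcal/mol; eight of ten lie between 1.7 kcal/mol and 5.5 kcal/mol. Tried on its own members, each left out in turn, the median of the others misses the calculated barrier by 1.2 kcal/mol on the mean; 79% of these estimates lie within two kcal/mol. This reaction's own estimate, made without it, is 3.6 kcal/mol. 1.6 kcal/mol is the barrier from this reaction's own calculation. The range of eight in ten of the card's barriers has this one at its lower edge, within 0.1 kcal/mol of that end. By 2.0 kcal/mol the estimate is too high: a miss larger than the card's mean error, 1.2 kcal/mol. At the saddle point, eight of ten of the card's reactions show C5-S9 at 2.35 Å to 2.49 Å; estimate 2.43 Å, calculation 2.50 Å; eight of ten of the card's reactions show O8-C2 at 2.34 Å to 2.57 Å; estimate 2.49 Å, calculation 2.47 Å.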